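What can be read off the drawings before any number is asked for? The methyl member is `C=[C:4](/[C:7](O)=[N:3]/C)[CH2:6]C`, and its product is `C=[C:4]=[C:7](O)[N:3](C)[CH2:6]C`. The hydrogen member is `C=[C:4](/[C:7](O)=[N:3]/C)[CH3:6]`, with the product `C=[C:4]=[C:7](O)[N:3](C)[CH3:6]`. In both reactants C6 is bonded to C4, an alkene carbon that also bears a terminal methylene group and C7. C7 carries the hydroxy group and a double bond to N3, and N3 carries a methyl group. Between reactant and product C6-C4 breaks and C6-N3 forms, and the four reacting atoms make a ring of four at the transition state. The one change sits on C6 itself, the atom whose bonds are exchanged: a hydrogen there in one member, a methyl group in the other.

What would that group do? The forecaster reasoned that the migrating carbon would be weakly bound to both neighbours at the saddle point and would be electron-deficient or radical-like there. It reasoned that an extra methyl group on that carbon should feed electron density into it and support it. The forecaster therefore expected the methyl member to have the lower barrier.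

To test this an energy convention has to be fixed: energies are given in electronic energy at B3LYP-D3/TZVP in the gas phase, unless something else is named, and a barrier is counted from the reactant as the data set optimised it on its own. The energies are the RGD1 data set's own, at B3LYP-D3/TZVP; the set assigned each saddle point to its reaction with a trained classifier and reports no path followed from any of them at a DFT level; bond orders and charges are ours, at B3LYP-D3(BJ)/def2-SVP on the data set's geometries. For the two barriers the calculation gives a plain comparison: the barrier in electronic energy at B3LYP-D3/TZVP in the gas phase (above the reactant as the data set optimised it on its own) of the methyl member and that of the hydrogen member lie 0.1 kcal/mol apart, which counts as about the same. On the two barriers side by side: the blind forecast that the methyl member would have the lower barrier does not hold: the barrier in electronic energy at B3LYP-D3/TZVP in the gas phase (above the reactant as the data set optimised it on its own) for the hydrogen member, 97.2 kcal/mol, and that for the methyl member, 97.1 kcal/mol, are about the same.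

What do the two saddle points look like? A measure of bond change is needed, and by bond order is meant the Wiberg bond order in the IAO basis, at B3LYP-D3(BJ)/def2-SVP on the data set's geometries. The group stands on C6. The bond to ask about next is the breaking one, and the calculation gives that the share of its change in bond order that C6-C4 has made at the transition state of the hydrogen member, 57%, and that at the transition state of the methyl member, 59%, are about the same. In length, C6-C4 at the transition state of the hydrogen member, 2.31 Å, is shorter than that bond at the transition state of the methyl member, 2.40 Å. Then the forming bond: the share of its change in bond order that C6-N3 has made at the transition state of the methyl member, 37%, is smaller than that at the transition state of the hydrogen member, 43%, and C6-N3 at the transition state of the methyl member, 2.15 Å, is longer than that bond at the transition state of the hydrogen member, 2.06 Å. Within the methyl member the calculation finds that at the transition state of the methyl member, C6-N3 is less advanced than C6-C4. On the position of the saddle point between the two sides, the transition state is central in both members. What remains to be known is the energy of the product side, and the calculation gives that the reaction energy in electronic energy at B3LYP-D3/TZVP in the gas phase (between the molecules of the two sides, each as the data set optimised it on its own) for the hydrogen member, 31.0 kcal/mol, is lower than that for the methyl member, 32.2 kcal/mol.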